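`O=[S:5]1(=O)[CH2:9][CH:1]=[CH:7][CH:3]=[C:4](c2ccc(Br)cc2)[CH2:8]1>>O=[S:5]=O.Brc1ccc([C:4](/[CH:3]=[CH:7]\[CH:1]=[CH2:9])=[CH2:8])cc1`

`CO[C:4]1=[CH:3][CH:7]=[CH:1][CH2:9][S:5](=O)(=O)[CH2:8]1>>CO[C:4](/[CH:3]=[CH:7]\[CH:1]=[CH2:9])=[CH2:8].O=[S:5]=O`

Each of the two reactions drawn here, read from left to right, is a cheletropic loss of sulfur dioxide from a 2,7-dihydrothiepine 1,1-dioxide to a hexa-1,3,5-triene whose middle double bond is cis along the chain.

The 4-bromophenyl member and the methoxy member share one kind of ring and one set of bond changes. Each starting material is a seven-membered ring made of one sulfur and six carbons, and the sulfur carries two oxygens on double bonds. Going round the ring, S5 is bonded to the methylene carbon C9, C9 to C1, C1 by a double bond to C7, C7 to C3, C3 by a double bond to C4, C4 to the other methylene carbon C8, and C8 back to S5.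

In each member two bonds break, C9-S5 and C8-S5, and the sulfur departs with its two oxygens. As drawn, no two atoms that start apart end up bonded. Within the carbon chain, C9-C1, C7-C3 and C4-C8 each rise to a double bond, while C1-C7 and C3-C4 each drop to a single bond.

The one group that is changed sits on C4: a 4-bromophenyl group in the 4-bromophenyl member, a methoxy group in the methoxy member. C4 has no bond to S5. It stands next to C8, one of the two carbons whose bond to S5 breaks, and C3, C7 and C1 stand between it and C9.

Each member gives sulfur dioxide and an open chain of six carbons in the order C9, C1, C7, C3, C4, C8, with the group still on C4.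

Which barrier is the lower is said only for gaps over 1.0 kcal/mol; no structure is optimised anew for either level: the geometries are those of B3LYP-D3(BJ)/def2-SVP; the two barriers have one kind of zero: the reactant at its lowest located minimum; the kind of energy and the medium stay the same throughout: electronic energy, in the gas phase.

At B3LYP-D3(BJ)/def2-SVP, the 4-bromophenyl member has a barrier of 21.2 kcal/mol and the methoxy member one of 17.4 kcal/mol; the methoxy member's is the lower by 3.8 kcal/mol.

At ωB97M-V/def2-TZVP one finds a barrier of 38.1 kcal/mol for the 4-bromophenyl member and of 34.6 kcal/mol for the methoxy member: the methoxy member has the lower one, by 3.5 kcal/mol.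

The 4-bromophenyl member's barrier moves by +16.9 kcal/mol from B3LYP-D3(BJ)/def2-SVP to ωB97M-V/def2-TZVP, the methoxy member's by +17.2 kcal/mol: the gap (the methoxy member's barrier less the 4-bromophenyl member's) goes from -3.8 kcal/mol to -3.5 kcal/mol and so moves by 0.3 kcal/mol.

Among 128 counted pairs that 92 reactions of the class form, a single barrier moves by a median of 17.0 kcal/mol, the gap of a pair by a median of 0.4 kcal/mol, signs left aside; eight of ten gaps keep within 0.6 kcal/mol; of the 67 pairs whose gap is called at B3LYP-D3(BJ)/def2-SVP, the order is kept at ωB97M-V/def2-TZVP by 59, turned round by none and too close to call for 8; the count holds this pair too.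

Where a further pair of the class comes in, carry the gap over from B3LYP-D3(BJ)/def2-SVP to ωB97M-V/def2-TZVP unchanged and allow 0.6 kcal/mol, which covers eight cases of ten; against a gap's 0.4 kcal/mol, a barrier's own median move is 17.0 kcal/mol: twice as much or more; these numbers leave aside how near either level comes to the truth.

This pair's gap moves by 0.3 kcal/mol, within the 0.6 kcal/mol that eight of ten keep; and the order stands: the lower barrier is the methoxy member's at B3LYP-D3(BJ)/def2-SVP and at ωB97M-V/def2-TZVP.

How often such an estimate holds was counted on some computed cases of the class; for further cases it may hold less often.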